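`COC(=O)[c:3]1c(=O)o[cH:6][cH:7][cH:9]1.CO[C:1](C)=[CH2:5]`

Which bonds have to be made and which broken at C3, C5, C6 and C1 in `COC(=O)[c:3]1c(=O)o[cH:6][cH:7][cH:9]1.CO[C:1](C)=[CH2:5]>>COC(=O)[C@:3]12C(=O)O[C@H:6]([CH:7]=[CH:9]1)[C@@:1](C)(OC)[CH2:5]2`?

The step drawn here, read from left to right, is a Diels-Alder reaction of a 2-pyrone with an alkene. Two bonds form, C3-C5 and C6-C1, and the drawing breaks no bond outright.

What are the two molecules? The pyrone `COC(=O)[c:3]1[cH:9][cH:7][cH:6]oc1=O` is a six-membered ring of five carbons and one oxygen. Going round from C3, the ring runs through the ring carbonyl carbon, the ring oxygen, C6, C7 and C9, and then back to C3. Written with localised bonds, its two carbon-carbon double bonds are C3-C9 and C7-C6. The alkene `[CH2:5]=[C:1](C)OC` has a single carbon-carbon double bond, C5-C1, with C5 as its methylene end.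

What sits on the reacting atoms and next to them? C3 bears the methyl ester group, carries no hydrogen, and has the ring carbonyl carbon and C9 as its neighbours in the ring. C6 carries one hydrogen and stands next to the ring oxygen on one side and C7 on the other. C1 bears a methoxy group and a methyl group and carries no hydrogen. C5 carries two hydrogens and no other group. The new bonds therefore join the ester-bearing C3 to the methylene end and the oxygen-bound C6 to the carbon with the methoxy and methyl groups.

What becomes of the double bonds? C5-C1 drops to a single bond. C3-C9 drops to a single bond, and so does C7-C6. C9-C7 rises to a double bond.

What does the product look like? In `COC(=O)[C@@:3]12[CH:9]=[CH:7][C@@H:6](OC1=O)[C@@:1](C)(OC)[CH2:5]2` the old ring is still there, and C3 and C6 have become bridgeheads. Three bridges of two atoms each link them: C9 and C7, with their double bond; the ring carbonyl carbon and the ring oxygen; and C5 and C1. C3 now has four carbon neighbours: the ester carbon, the ring carbonyl carbon, C9 and C5. C1 keeps its methoxy and methyl groups and is bonded to C5 and C6.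

At B3LYP-D3(BJ)/def2-SVP in the gas phase: electronic energies, counted from the complex of the two partners; a bond's progress is the share made of its change in Wiberg bond order between the path's two ends. The step has a barrier of 30.4 kcal/mol and a reaction energy of -7.9 kcal/mol. The saddle point has C3-C5 at 2.17 Å (bond order 0.42) and C6-C1 at 2.13 Å (bond order 0.41). There the two forming bonds have come 44% of their way on the mean; in its class, 181 steps computed alike, the median is 40% and eight of ten lie between 37% and 43%: this step lies at the upper edge of that span, within a point of its end. Up to a reaction energy of -14.4 kcal/mol, their median, these steps make up the more downhill half, with saddle points at a median of 40%; the other half at 41%: within a point of each other: in this class the two halves do not part; this step is of the less downhill half. Beside two other classes computed alike, from the most downhill on, each with its median reaction energy and the median of how far the bonds have come at its saddle points: 86 steps of the kind a gas-phase insertion of a singlet carbene into the O-H bond of a single alcohol molecule: -65.5 kcal/mol, 48%; this step's own class, 181 steps: -14.4 kcal/mol, 40%; 35 steps of the kind a 1,3-dipolar cycloaddition of a nitrone to a carbonyl group: -6.6 kcal/mol, 47%. On a next step of this step's class allow for 3 points to either side of the class's median: eight of ten or more of its steps lie within that. B3LYP-D3(BJ)/def2-SVP puts this step's reaction energy too high: on the same geometries ωB97M-V/def2-TZVP gives -16.3 kcal/mol. At ωB97M-V/def2-TZVP the median reaction energy for this step's class would be about -21 kcal/mol in place of -14.4 kcal/mol.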